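Exam question: how high is the barrier of the step `O=C(C(F)(F)F)/[CH:6]=[S+:8]/[O-:5].CS[CH:4]=[CH2:2]>>CS[C@H:4]1[C@@H:6](C(=O)C(F)(F)F)[S:8][O:5][CH2:2]1`, and how does that number depend on the kind of energy and on the starting point of the count?

The ring of atoms in which the bonds change has five members: C6, S8 and O5 come from one partner, C4 and C2 from the other. C6-C4 forms and O5-C2 forms, and these two new bonds close the ring. C6-S8 drops to a single bond, and C4-C2 drops to a single bond. The methylthio group stands on C4. The carbonyl group on C6 carries the trifluoromethyl group. The transition state is endo, with the carbonyl group on C6 s-cis to the reacting C6-S8 double bond.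

As drawn, from left to right, this step is a 1,3-dipolar cycloaddition of a sulfine (a thiocarbonyl oxide) to an alkene. This sulfine has two forms, and this step starts from the one with the larger group on carbon across from the oxygen; its barrier and reaction energy count from that form alone.

Two questions are open. How high does the saddle point lie, and what becomes of that number when the kind of energy or the zero is changed? Unless something else is named, barriers are counted from the separated molecules and given in electronic energy, in the gas phase, at ωB97M-V/def2-TZVP//B3LYP-D3(BJ)/def2-SVP. The calculation assigns the step a barrier of 18.1 kcal/mol in electronic energy above the separated molecules at ωB97M-V/def2-TZVP//B3LYP-D3(BJ)/def2-SVP in the gas phase.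

Now the kinds of energy, one after the other. With zero-point energy, the step has a barrier of 19.9 kcal/mol in electronic energy with zero-point energy above the separated molecules at ωB97M-V/def2-TZVP//B3LYP-D3(BJ)/def2-SVP in the gas phase. Enthalpy comes next, with a barrier of 19.0 kcal/mol in enthalpy above the separated molecules at ωB97M-V/def2-TZVP//B3LYP-D3(BJ)/def2-SVP in the gas phase. Free energy in its harmonic form gives a barrier of 34.5 kcal/mol in free energy (harmonic, 1 atm) above the separated molecules at ωB97M-V/def2-TZVP//B3LYP-D3(BJ)/def2-SVP in the gas phase.

The treatment of low modes after Grimme gives each vibration an entropy between that of a harmonic oscillator and that of a free rotor, nearer the rotor the softer the vibration, while zero-point energy and enthalpy stay harmonic. Treated this way, the step shows a barrier of 34.4 kcal/mol in free energy (low modes after Grimme, 1 atm) above the separated molecules at ωB97M-V/def2-TZVP//B3LYP-D3(BJ)/def2-SVP in the gas phase.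

The standard state is the remaining choice. The harmonic form then gives a barrier of 32.6 kcal/mol in free energy (harmonic, 1 M) above the separated molecules at ωB97M-V/def2-TZVP//B3LYP-D3(BJ)/def2-SVP in the gas phase. The low modes after Grimme give a barrier of 32.5 kcal/mol in free energy (low modes after Grimme, 1 M) above the separated molecules at ωB97M-V/def2-TZVP//B3LYP-D3(BJ)/def2-SVP in the gas phase.

From where is the barrier counted? The two partners also form a complex, and this minimum at the reactant end of the path is a zero of its own. From there the step has a barrier of 25.0 kcal/mol in electronic energy above the complex of the two partners at ωB97M-V/def2-TZVP//B3LYP-D3(BJ)/def2-SVP in the gas phase. With the low modes after Grimme, the same saddle point shows a barrier of 27.1 kcal/mol in free energy (low modes after Grimme, 1 atm) above the complex of the two partners at ωB97M-V/def2-TZVP//B3LYP-D3(BJ)/def2-SVP in the gas phase.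

How far apart do the two zeros lie? Counted from the complex of the two partners the barrier in electronic energy at B3LYP-D3(BJ)/def2-SVP in the gas phase is 13.2 kcal/mol higher than counted from the separated molecules. One caution: in a basis of this size each partner borrows the other's basis functions once the two are close, which lowers the complex and the transition state by a few kcal/mol against the separated molecules (basis-set superposition).

Where does the step lead? The step has a reaction energy of -25.8 kcal/mol in electronic energy between the minima at the two ends of the path at B3LYP-D3(BJ)/def2-SVP in the gas phase. The path shows a reaction energy of -25.2 kcal/mol in electronic energy between the minima at the two ends of the path at ωB97M-V/def2-TZVP//B3LYP-D3(BJ)/def2-SVP in the gas phase.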